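`C/[N+:2]([CH2-:4])=[CH:3]/c1ccc(F)cc1.Cl[C:5]#[CH:7]`

I begin with the ring. Five atoms: N2, C3, C7, C5 and C4. The reacting atoms form a ring of five atoms at the transition state, and these are the atoms I follow. I write the reaction down as drawn: `C/[N+:2]([CH2-:4])=[CH:3]/c1ccc(F)cc1.Cl[C:5]#[CH:7]>>C[N:2]1[CH2:4][C:5](Cl)=[CH:7][C@H:3]1c1ccc(F)cc1`. As drawn, from left to right, this step is a 1,3-dipolar cycloaddition of an azomethine ylide to an alkyne.

I take the left side now. N2 carries a methyl group and a formal positive charge. A double bond joins N2 to C3. A single bond joins N2 to C4. C4 is a methylene end with a formal negative charge. C3 carries one hydrogen and the fluorophenyl group. In the other partner, a triple bond joins C5 and C7. C5 carries chlorine. C7 carries hydrogen.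

Now the right side. I walk around the ring: N2, C4, C5, C7, C3, and back to N2. The methyl group is still on N2. Chlorine is still on C5. The fluorophenyl group is still on C3, and C3 is now a stereocentre. A double bond joins C5 and C7. Two bonds form: C3-C7 and C4-C5. C3-N2 drops to a single bond. That settles the bookkeeping.

I fix my terms now: barriers are counted from the complex of the two partners; unless something else is named they are given in electronic energy, in the gas phase, at B3LYP-D3(BJ)/def2-SVP. For the bonds, bond orders are Wiberg bond orders in the IAO basis.

I go along the path from the reactant end. The atoms to look at are C3 and C7, and C4 and C5. Once 2% of the stretch of the path in which the bonds change lies behind, the electronic energy at B3LYP-D3(BJ)/def2-SVP in the gas phase has come to 2.8 kcal/mol above the complex of the two partners; C3-C7 measures 2.80 Å (bond order 0.06), C4-C5 measures 2.76 Å (0.07).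

How high is the barrier? The climb comes out as a 4.8 kcal/mol barrier in electronic energy above the complex of the two partners at B3LYP-D3(BJ)/def2-SVP in the gas phase; beside it stands a 5.5 kcal/mol barrier in electronic energy above the complex of the two partners at ωB97M-V/def2-TZVP//B3LYP-D3(BJ)/def2-SVP in the gas phase.

Where does the transition state lie? The transition state lies at 21% of the stretch of the path in which the bonds change.

How far have the two forming bonds come there? Early or late is judged here by the bond orders: on average the two forming bonds have come 18% of their way at the transition state (early under 40%, late over 60%), which makes it early; the place on the way, in per cent of the stretch, is a second measure. Along the path the bonds change in one stage.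

I go on along the path. Again I look at C3 and C7, and at C4 and C5. Once 25% of the stretch of the path in which the bonds change lies behind, the electronic energy at B3LYP-D3(BJ)/def2-SVP in the gas phase has come to 4.8 kcal/mol above the complex of the two partners; C3-C7 measures 2.60 Å (bond order 0.18), C4-C5 measures 2.38 Å (0.25).

At 25% of that stretch the path is not yet at its end: the energy there lies 88.3 kcal/mol above the minimum at the product end of the path. For the whole step, the calculation gives a reaction energy in electronic energy between the minima at the two ends of the path at B3LYP-D3(BJ)/def2-SVP in the gas phase that comes to -83.5 kcal/mol.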